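The allyl member: `C=CC[N:7]=[N+:2]=[N-:3].C/[CH:9]=[CH:5]\[N+](=O)[O-]>>C=CC[N:7]1[N:2]=[N:3][C@@H:9](C)[C@H:5]1[N+](=O)[O-]`. The ethyl member: `CC[N:7]=[N+:2]=[N-:3].C/[CH:9]=[CH:5]\[N+](=O)[O-]>>CC[N:7]1[N:2]=[N:3][C@@H:9](C)[C@H:5]1[N+](=O)[O-]`.

Read from left to right, both reactions drawn here are of one class: each is a 1,3-dipolar cycloaddition of an azide to an alkene.

What stays the same in both: the alkene partner, `C/[CH:9]=[CH:5]\[N+](=O)[O-]`, and the azide chain N7, N2, N3. The alkene's double bond joins C5 and C9; C5 carries the nitro group and C9 a methyl group. In the azide, N7 holds the organic group, N2 has the formal plus charge and N3 the formal minus charge. Two bonds form in each reaction: N7-C5 and N3-C9. C5-C9 drops to a single bond, and so does N7-N2. N2-N3 is drawn double on both sides. No connection between atoms breaks.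

The one change is the group on N7. The allyl member has an allyl group there, a three-carbon chain with its own terminal carbon-carbon double bond; the ethyl member has an ethyl group, a saturated two-carbon chain. Either way, the group sits directly on N7, an atom that takes on a new bond. The allyl group's double bond is drawn unchanged in the product.

The allyl member gives `C=CC[N:7]1[N:2]=[N:3][C@@H:9](C)[C@H:5]1[N+](=O)[O-]` and the ethyl member gives `CC[N:7]1[N:2]=[N:3][C@@H:9](C)[C@H:5]1[N+](=O)[O-]`. Each product has a five-membered ring of N7, N2, N3, C9 and C5, and the two are drawn with the same configuration at C5 and C9.

Both members' barriers are counted from the separated molecules; the geometries come from the gas phase for both media; which barrier is the lower is said only for gaps over 1.0 kcal/mol; electronic energy and the level B3LYP-D3(BJ)/def2-SVP apply to every barrier here.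

In the gas phase, the allyl member has a barrier of 12.0 kcal/mol and the ethyl member one of 10.8 kcal/mol; between the two lies a gap of 1.2 kcal/mol, the ethyl member being the lower.

In a conductor-like polarizable continuum model of toluene one finds a barrier of 13.3 kcal/mol for the allyl member and of 12.5 kcal/mol for the ethyl member; the gap, 0.8 kcal/mol, is too close to call.

Set against the gas phase, the conductor-like model of toluene moves the allyl member's barrier by +1.3 kcal/mol and the ethyl member's by +1.7 kcal/mol; the ethyl member's barrier less the allyl member's makes a gap of -1.2 kcal/mol before the change and of -0.8 kcal/mol after, a move of 0.4 kcal/mol.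

Among 490 counted pairs that 505 reactions of the class form, the same change of medium moves a barrier by 0.8 kcal/mol in the median and a pair's gap by 0.3 kcal/mol, sizes without sign; eight of ten gaps move by 0.6 kcal/mol or less; 278 of the pairs have a gap that is called in the gas phase: in the conductor-like model of toluene the order is kept in 253 of these, turned round in none and too close to call in 25; this pair is among those counted.

With a further pair of the class in view, the gap in the gas phase stands for the gap in the conductor-like model of toluene, give or take 0.6 kcal/mol in eight cases of ten; a single barrier is another matter: its median move, 0.8 kcal/mol, is at least twice the gap's, 0.3 kcal/mol; what is counted is what the change of medium does to a pair's gap, not the error of the continuum model.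

For this pair the gap's move is 0.4 kcal/mol: within the 0.6 kcal/mol that covers eight cases of ten; the ethyl member has the lower barrier in the gas phase; in the conductor-like model of toluene the two are too close to call.

How often such an estimate holds was counted on some computed cases of the class; for further cases it may hold less often.

On the same geometries the more reliable ωB97M-V/def2-TZVP gives gas-phase barriers of 19.5 kcal/mol for the allyl member and 17.6 kcal/mol for the ethyl member.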